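`c1cncc([C:3]2([C:2](=[O:6])[N-:7][Cl:8])CC2)c1`

Let us start with the drawing. N7 carries the chlorine Cl8 and a formal negative charge, and it is bonded to the carbonyl carbon C2, which is double-bonded to O6. C2 is also bonded to C3. The molecule holds a three-membered carbon ring and a six-membered pyridine ring. C3 belongs to the first of these rings and carries the second.

We write the step out: `c1cncc([C:3]2([C:2](=[O:6])[N-:7][Cl:8])CC2)c1>>c1cncc([C:3]2([N:7]=[C:2]=[O:6])CC2)c1.[Cl-:8]`.

As drawn, from left to right, this step is a Hofmann rearrangement of an N-haloamide anion to an isocyanate and a halide ion.

Reading across the arrow, C3-N7 forms, while C3-C2 and N7-Cl8 break, and C2-N7 rises to a double bond. How high is the saddle point on this path? And when we say "the barrier", which number do we mean, when one saddle point can be quoted in several kinds of energy and from more than one starting point?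

To fix our terms, unless something else is named, an energy here is an electronic energy at ωB97M-V/def2-TZVP on geometries from B3LYP-D3(BJ)/ma-def2-SVP (with p functions on hydrogen) in a conductor-like polarizable continuum model of water and a barrier is counted from the reactant at its lowest located minimum; the geometries were optimised in that medium too. On that footing we have a barrier of 20.9 kcal/mol above the reactant at its lowest located minimum, in electronic energy at ωB97M-V/def2-TZVP//B3LYP-D3(BJ)/ma-def2-SVP (with p functions on hydrogen) in a conductor-like polarizable continuum model of water.

Now we walk through the kinds of energy. The zero-point term comes in next, and there the calculation finds a barrier of 19.2 kcal/mol above the reactant at its lowest located minimum, in electronic energy with zero-point energy at ωB97M-V/def2-TZVP//B3LYP-D3(BJ)/ma-def2-SVP (with p functions on hydrogen) in a conductor-like polarizable continuum model of water. For enthalpy we write down a barrier of 19.4 kcal/mol above the reactant at its lowest located minimum, in enthalpy at ωB97M-V/def2-TZVP//B3LYP-D3(BJ)/ma-def2-SVP (with p functions on hydrogen) in a conductor-like polarizable continuum model of water. Then comes free energy in the harmonic treatment, with a barrier of 19.1 kcal/mol above the reactant at its lowest located minimum, in free energy (harmonic, 1 atm) at ωB97M-V/def2-TZVP//B3LYP-D3(BJ)/ma-def2-SVP (with p functions on hydrogen) in a conductor-like polarizable continuum model of water.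

The treatment of low modes after Grimme places each vibration's entropy between that of a harmonic oscillator and that of a free rotor, the softer the vibration the closer to the rotor, while zero-point energy and enthalpy stay harmonic. With that treatment we reach a barrier of 19.0 kcal/mol above the reactant at its lowest located minimum, in free energy (low modes after Grimme, 1 atm) at ωB97M-V/def2-TZVP//B3LYP-D3(BJ)/ma-def2-SVP (with p functions on hydrogen) in a conductor-like polarizable continuum model of water.

Now the standard state. In the harmonic treatment we have a barrier of 19.1 kcal/mol above the reactant at its lowest located minimum, in free energy (harmonic, 1 M) at ωB97M-V/def2-TZVP//B3LYP-D3(BJ)/ma-def2-SVP (with p functions on hydrogen) in a conductor-like polarizable continuum model of water. With low modes after Grimme, the entry is a barrier of 19.0 kcal/mol above the reactant at its lowest located minimum, in free energy (low modes after Grimme, 1 M) at ωB97M-V/def2-TZVP//B3LYP-D3(BJ)/ma-def2-SVP (with p functions on hydrogen) in a conductor-like polarizable continuum model of water.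

From where do we count? The left side of the drawing holds one species. The reactant at its lowest located minimum is one zero, and the minimum at the reactant end of the path is another. From that second zero, the computed value is a barrier of 20.9 kcal/mol above the minimum at the reactant end of the path, in electronic energy at ωB97M-V/def2-TZVP//B3LYP-D3(BJ)/ma-def2-SVP (with p functions on hydrogen) in a conductor-like polarizable continuum model of water.

Where does the step lead? The step has a reaction energy of -37.3 kcal/mol between the minima at the two ends of the path, in electronic energy at ωB97M-V/def2-TZVP//B3LYP-D3(BJ)/ma-def2-SVP (with p functions on hydrogen) in a conductor-like polarizable continuum model of water. It also has a reaction energy of -44.7 kcal/mol between the minima at the two ends of the path, in electronic energy at B3LYP-D3(BJ)/ma-def2-SVP (with p functions on hydrogen) in a conductor-like polarizable continuum model of water.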